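`COC(=O)c1ccc([S@@:9](=O)[O:1][CH2:2][CH:3]=[CH2:5])cc1>>COC(=O)c1ccc([S@:9](=O)([CH2:5][CH:3]=[CH2:2])=[O:1])cc1`

`O=[S@@:9](c1ccccc1)[O:1][CH2:2][CH:3]=[CH2:5]>>O=[S@:9](c1ccccc1)([CH2:5][CH:3]=[CH2:2])=[O:1]`

Each of the two reactions drawn here, read from left to right, is a [2,3] rearrangement of an allyl sulfinate to an allyl sulfone.

The single change in constitution between the two structures lies in the aryl group on S9: the 4-(methoxycarbonyl)phenyl member carries a benzene ring with a methyl ester group on the ring carbon para to the carbon bonded to S9, and the phenyl member carries a phenyl ring with a hydrogen at that position. The rest of the two drawings is alike, except that the two sulfinates are drawn with opposite hands at S9; the hand is arbitrary, as each sulfinate rearranges with the same barrier as its own mirror image. Each reactant is an allyl ester of a sulfinic acid: S9 bears the aryl ring, a doubly bonded oxygen that has no label, and O1, and O1 leads on through C2 and C3 to the terminal alkene carbon C5. In both members, C5-S9 forms and C2-O1 breaks. C3-C2 rises to a double bond, C5-C3 drops to a single bond, and O1-S9 rises to a double bond. The aryl ring sits directly on S9, an atom that gains a bond, while the ester group stands on the opposite side of that ring, on no reacting atom and next to none. The products are allyl sulfones: in each, S9 bears two doubly bonded oxygens, the aryl ring and C5, and C2 is the terminal alkene carbon of the allyl chain. The ester group of the 4-(methoxycarbonyl)phenyl member is drawn unchanged in its product.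

Every barrier below is computed at B3LYP-D3(BJ)/def2-SVP in the gas phase; either member's barrier starts from the reactant at its lowest located minimum; at 1.0 kcal/mol or less a gap counts as too close to call; one set of geometries, from B3LYP-D3(BJ)/def2-SVP, serves both kinds of energy, and the harmonic frequencies come from there too; for the free energies every molecule counts as an ideal gas at 1 atm and 298.15 K.

In electronic energy, the 4-(methoxycarbonyl)phenyl member has a barrier of 35.0 kcal/mol and the phenyl member one of 33.5 kcal/mol: the two lie 1.5 kcal/mol apart, and the phenyl member has the lower barrier.

The barriers in free energy are 35.1 kcal/mol for the 4-(methoxycarbonyl)phenyl member and 34.4 kcal/mol for the phenyl member: the two lie 0.7 kcal/mol apart, too close to call.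

With the change of the kind of energy the 4-(methoxycarbonyl)phenyl member's barrier moves by +0.1 kcal/mol and the phenyl member's by +0.9 kcal/mol: the gap (the phenyl member's barrier less the 4-(methoxycarbonyl)phenyl member's) goes from -1.5 kcal/mol to -0.7 kcal/mol and so moves by 0.8 kcal/mol.

Taking the counted pairs of the class together, 97 pairs of 65 reactions, a single barrier moves by a median of 0.5 kcal/mol, the gap of a pair by a median of 0.7 kcal/mol, signs left aside; eight of ten gaps keep within 1.4 kcal/mol; the order that is called in electronic energy, in 66 pairs, stands in free energy in 44, is turned round in none and is too close to call in 22; this pair is among those counted.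

Should a further pair of this class come up, carry the gap over from electronic energy to free energy unchanged and allow 1.4 kcal/mol, which covers eight cases of ten; the barriers themselves move no further in this class: 0.5 kcal/mol in the median against 0.7 kcal/mol; these numbers are on the change of the kind of energy alone, not on how true the harmonic treatment is.

This pair's own move of the gap, 0.8 kcal/mol, lies within the 1.4 kcal/mol of eight in ten; the order of the two is called in electronic energy and too close to call in free energy.

How often such an estimate holds was counted on some computed cases of the class; for further cases it may hold less often.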